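The reactant `CC(N)[NH:7][C:6](=O)[CH:3]=O` is a secondary amide. N7 carries H7 and, on its other side, a carbon that bears a methyl group and an amino group. The amide carbonyl carbon C6 is bonded directly to the aldehyde carbon C3, so two carbonyl groups stand next to each other. The products are the isocyanate `CC(N)[N:7]=[C:6]=O` and formaldehyde, `O=[CH2:3]`.

Setting the two sides next to each other gives the list of changes. C6-C3 breaks. N7-H7 breaks. C3-H7 forms, which gives the aldehyde carbon its second hydrogen. N7-C6 rises to a double bond. The reacting atoms N7, C6, C3 and H7 make a ring of four atoms at the saddle point, with H7 held between N7 and C3.

What does that small ring look like, and how is H7 shared between its two partners? The calculation gives lengths of 1.47 Å for C3-H7 and 1.29 Å for N7-H7 and 2.11 Å for C6-C3 at the transition state.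

Lengths alone do not say how much bonding is left, and for that I turn to bond orders: the charges are IAO charges and the bond orders are of Wiberg's kind, in the IAO basis, at B3LYP-D3(BJ)/def2-SVP on the data set's geometries. For the two bonds to hydrogen the calculation gives an N7-H7 bond order of 0.40 at the transition state and a C3-H7 bond order of 0.32. What remains between the two carbonyl carbons? Here the bond order of C6-C3 at the transition state, 0.29, is smaller than that of N7-H7, 0.40. Has the isocyanate double bond begun to show? The calculation gives an N7-C6 bond order of 1.55 at the transition state.

How far has each bond come, counted as a share of its own change? For the carbon-carbon bond, C6-C3 stands at 68% of its change in bond order, and for the new bond to hydrogen, C3-H7 stands at 35% of its change in bond order. On these two bonds, C6-C3 is further along than C3-H7 at the transition state. For the remaining bond, N7-H7 stands at 55% of its change in bond order at the transition state. Does the saddle point look like one side or the other? By the calculation, the three forming and breaking bonds have made 53% of their change in bond order on average, and the transition state is central.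

Is H7 handed over as something close to a proton? The calculation puts 0.28 e on H7 at the transition state, with -0.41 e on N7 and 0.02 e on C3.

Now the cost. A word on the convention: what follows is electronic energy at B3LYP-D3/TZVP in the gas phase wherever nothing else is named, with each barrier counted from the reactant as the data set optimised it on its own. The RGD1 data set reports no path followed from this saddle point at a DFT level; it assigned the saddle point to this reaction with a trained classifier; the energies, at B3LYP-D3/TZVP, are the set's own, and the bond orders and charges are ours, at B3LYP-D3(BJ)/def2-SVP on the set's geometries. How high is the climb to the four-membered ring? The calculation gives an 86.4 kcal/mol barrier in electronic energy at B3LYP-D3/TZVP in the gas phase (above the reactant as the data set optimised it on its own). How do the two sides compare? The calculation gives a reaction energy of 19.2 kcal/mol in electronic energy at B3LYP-D3/TZVP in the gas phase (between the molecules of the two sides, each as the data set optimised it on its own). For the way back, from isocyanate and formaldehyde to the amide, the calculation gives a reverse barrier in electronic energy at B3LYP-D3/TZVP in the gas phase (above the separate products, each as the data set optimised it on its own) that comes to 67.1 kcal/mol.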